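`[CH2:9]=[NH+:1][CH2-:4].C[C:5](C)=[CH:6]C1CC1`

Good, let us start with the two partners as drawn. On the left you have a chain of three heavy atoms: C9, a methylene end, is doubly bonded to N1, which carries one hydrogen and the positive charge, and N1 is joined to C4, a second methylene end, which carries the negative charge. The other partner is an alkene with the double bond C5-C6. C5 bears two methyl groups, and C6 bears one hydrogen and a cyclopropyl group. Here is the reaction: `[CH2:9]=[NH+:1][CH2-:4].C[C:5](C)=[CH:6]C1CC1>>C[C:5]1(C)[CH2:9][NH:1][CH2:4][C@@H:6]1C1CC1`. The step drawn here, read from left to right, is a 1,3-dipolar cycloaddition of an azomethine ylide to an alkene.

Now read the right-hand side with me. C9-C5 forms and C4-C6 forms, so a ring closes, and you can walk around it: C5, C9, N1, C4, C6 and back to C5. That is a ring of five atoms. C9-N1 drops to a single bond, and C5-C6 drops to a single bond. On the right, C5 keeps both of its methyl groups and C6 keeps its cyclopropyl group. The drawing shows neither charge there: N1 is a neutral ring nitrogen with its hydrogen. The transition state in the calculation is exo.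

For what comes next, note that unless something else is named, barriers are counted from the complex of the two partners and given in electronic energy, in the gas phase, at B3LYP-D3(BJ)/def2-SVP. Note as well that bond orders are Wiberg bond orders in the IAO basis.

So walk along the path with me, starting from the reactant end. Where does the transition state lie? The transition state is reached at 36% of the stretch of the path in which the bonds change. Look at the distances C9-C5 and C4-C6 at that place: 36% of the way along the stretch of the path in which the bonds change, the electronic energy at B3LYP-D3(BJ)/def2-SVP in the gas phase lies 6.3 kcal/mol above the complex of the two partners; C9-C5 measures 2.42 Å (bond order 0.25), C4-C6 measures 2.52 Å (0.24).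

How high is that climb? The calculation gives a 6.3 kcal/mol barrier in electronic energy above the complex of the two partners at B3LYP-D3(BJ)/def2-SVP in the gas phase. Beside it stands a 7.5 kcal/mol barrier in electronic energy above the complex of the two partners at ωB97M-V/def2-TZVP//B3LYP-D3(BJ)/def2-SVP in the gas phase.

Is this transition state early or late? Early or late is judged here by the bond orders: on average the two forming bonds have come 25% of their way at the transition state (early under 40%, late over 60%), which makes it early; the place on the way, in per cent of the stretch, is a second measure. Note also that the path has a single stage.

Now stay with C9-C5 and C4-C6 and move on along the path: 74% of the way along the stretch of the path in which the bonds change, the electronic energy at B3LYP-D3(BJ)/def2-SVP in the gas phase lies 15.9 kcal/mol below the complex of the two partners; C9-C5 measures 1.93 Å (bond order 0.77), C4-C6 measures 2.07 Å (0.74). At 74% of that stretch the path is not yet at its end: the energy there lies 41.5 kcal/mol above the minimum at the product end of the path. The step has a reaction energy of -57.4 kcal/mol in electronic energy between the minima at the two ends of the path at B3LYP-D3(BJ)/def2-SVP in the gas phase. This step's reaction energy is better taken from ωB97M-V/def2-TZVP, which on the same geometries gives -66.5 kcal/mol.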